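Read the drawing with me: `O=C(c1cc(c(OC)cc1)-c1cc(ccc1)OC)Nc1ccc(-c2ccc(OC3CCN(C)CC3)[c:6]c2OC[CH:8]=[CH2:4])cc1>>[CH2:4][C@H:8]1[c:6]2c(OC1)c(ccc2OC1CCN(CC1)C)-c1ccc(NC(c2ccc(c(-c3cccc(c3)OC)c2)OC)=O)cc1`. What sits around the reacting atoms? C6 is a ring carbon carrying the unpaired electron, and it has two ring neighbours: one bears the oxygen of the allyl group, the other the oxygen linked to the methylpiperidine ring. C8 is the inner alkene carbon of that allyl group, joined through a methylene group to the oxygen, and C4 is its terminal methylene carbon. This is a five-membered ring closure by an aryl radical onto an allyl group. Which bonds change? C8-C6 forms, and C4-C8 turns into a single bond. In the product the unpaired electron stands on C4. That leaves you two questions about geometry and two about energy. How far apart are C8 and C6 at the transition state, and how long is C4-C8 there? The calculation gives C8-C6 measuring 2.27 Å in the transition state, beside C4-C8 of length 1.35 Å at the transition state. For comparison, take a C4-C8 distance of 1.32 Å at the reactant end of the path. Next comes a C4-C8 distance of 1.48 Å at the path's end, beside C8-C6 at 1.52 Å at the product end of the path. Now the energies: gas-phase free energy (Grimme's treatment of low modes, at 298 K and 1 atm) is meant, measured from the minimum on the reactant side. The origin of coordinates and energies is OrbMol v2 (a neural network potential). How high is the barrier? For this closure you are looking at a barrier that comes to 3.8 kcal/mol. And where does the step finish? The balance is a reaction energy that comes to -31.5 kcal/mol between the path's two minima. The path started from one initial conformer. The potential was trained to match ωB97M-V in def2-TZVPD.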